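`c1c[c:5](-[n:11]2nc([cH:3][c:4]2-[c:2]2[c:8]([OH:10])cc(c[c:1]2[O:9]C)OC)-c2ccccc2)[cH:7]cc1`

The part that moves is the C2-C4 bond, the single link between a benzene ring and a pyrazole ring in this molecule: `c1c[c:5](-[n:11]2nc([cH:3][c:4]2-[c:2]2[c:8]([OH:10])cc(c[c:1]2[O:9]C)OC)-c2ccccc2)[cH:7]cc1`. No bond forms or breaks: this is a biaryl-type turn through the plane. Start and end carry the same drawing, and the whole event is one ring swinging past the other around that link. Both energies and geometries were produced by a neural network potential named OrbMol v2. Time to look at what flanks the link. Next to the axis, C1 bears a methoxy group, C8 bears a hydroxy group, C3 bears a hydrogen and N11 bears an aryl ring. Further out, another methoxy group sits on the benzene carbon opposite C2, and a phenyl ring sits on the pyrazole carbon bonded to C3. The aryl ring on N11 is a phenyl ring attached through C5, and it has its own bond to spin about.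

The drawing leaves plenty open. Which atoms have to slip past each other? How far apart do the ring planes sit at the start, and what happens to them at the top? Which contact gets tightest on each side? Does the C2-C4 bond stretch on the way up, and does the aryl ring on N11 stay put? What does the climb cost, and do the ends differ in energy?

Now the answers, in order. Going through the plane brings C8 past C3 and C1 past N11. Only this passage was computed, not the one that brings C8 past N11. The angle between the two ring planes reads 0° at the saddle, against about 60° before the turn and about 60° after the turn. At the saddle point the dihedral angle C8-C2-C4-N11 comes to 180°. Where C8 passes C3, the nearest approach is O10···H3 at 2.05 Å, and at the transition state, where C1 meets N11, O9···C5 is down to 2.51 Å. C2-C4 passes from 1.47 Å before the turn to 1.49 Å at the saddle and to 1.47 Å after the turn. The angle C8-C2-C4 is 121° at all three points. N11-C5 turns as well on the way. The potential was fitted to ωB97M-V with def2-TZVPD. That covers the shape at the three points, and the energies come next. Numbers mean gas-phase electronic energy, counted from the starting minimum. The profile then gives a climb of 14.9 kcal/mol to the saddle point. The path started from a single starting conformer. End minus start is 0.0 kcal/mol, too little to call one the lower.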